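`CC(C)(C)O[C:8]1=[C:6](C#N)[C@H:9]2O[C@@H:5]1[CH:2]=[CH:7]2`

The bonds to break are C9-C7 and C5-C2, both labelled in `CC(C)(C)O[C:8]1=[C:6](C#N)[C@H:9]2O[C@@H:5]1[CH:2]=[CH:7]2>>CC(C)(C)O[c:8]1[c:6](C#N)[cH:9]o[cH:5]1.[CH:7]#[CH:2]`. The step drawn here, read from left to right, is a retro-Diels-Alder loss of an alkyne from a 7-oxanorbornadiene to a furan.

The reactant is a bicycle. A six-membered carbocycle runs C5, C2, C7, C9, C6, C8, and one oxygen bridges C5 and C9. That bridge makes two five-membered rings, one through C8 and C6, the other through C2 and C7. C5 and C9 are the bridgeheads, each with one hydrogen, the bond to the bridging oxygen and two ring carbons. The molecule has two carbon-carbon double bonds, C6-C8 and C2-C7. C2 and C7 each bear one hydrogen and nothing else. C8 bears a tert-butoxy group through its oxygen, and C6 bears a cyano group. C8 is bonded to C5 and C6 to C9, which places the tert-butoxy group on the C5 side and the cyano group on the C9 side. No atom in the reactant or in either product carries a formal charge.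

Now the changes. C9-C7 breaks and C5-C2 breaks, and no bond forms between atoms that were apart. C2-C7 rises to a triple bond, and that unit leaves as the alkyne, with one hydrogen on each carbon. In the remaining ring, C9-C6 rises to a double bond, C8-C5 rises to a double bond, and C6-C8 drops to a single bond. The new ring is the furan, with its oxygen between C5 and C9, and each of those two carbons keeps its hydrogen.

Gas phase, electronic energies, barriers from the reactant at its lowest located minimum; the geometries come from B3LYP-D3(BJ)/def2-SVP. -1.0 kcal/mol: by so much this step's barrier moves from B3LYP/def2-SVP, 44.4 kcal/mol, to B3LYP-D3(BJ)/def2-SVP, 43.4 kcal/mol. Of its class 193 steps are computed alike: for them that move has a median of 0.0 kcal/mol, and eight of ten lie between -0.5 kcal/mol and +0.7 kcal/mol: this step lies under the lower end of that span. The class's median move, 0.0 kcal/mol, is small: what counts on a next step of this class computed alike is the allowance: the barrier at B3LYP/def2-SVP with the median added came within 0.7 kcal/mol of the barrier at B3LYP-D3(BJ)/def2-SVP in eight of ten or more of these steps. For this step the sum is 44.4 kcal/mol and the barrier at B3LYP-D3(BJ)/def2-SVP 43.4 kcal/mol: 1.0 kcal/mol apart, outside the allowance; without the median added the miss is 1.0 kcal/mol; this step is one of the 193 steps counted.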